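Which bonds have to be made and broken in `FC(F)[C:3]#[N+:1][S-:2].C[C:7](C)=[CH:6]CC#N>>C[C:7]1(C)[S:2][N:1]=[C:3](C(F)F)[C@H:6]1CC#N`, and what stands at the reacting atoms on each side?

As drawn, from left to right, this step is a 1,3-dipolar cycloaddition of a nitrile sulfide to an alkene.

Two bonds form, C3-C6 and S2-C7, and no two atoms are parted: C3-N1 goes from the triple bond of the nitrile sulfide to a double bond, and C6-C7 drops to a single bond. The nitrile sulfide has the atom row C3, N1, S2. C3 bears a difluoromethyl group, N1 carries a formal positive charge, and S2 carries a formal negative charge and has no further substituent. The alkene is an open-chain nitrile. Its C7 carries two methyl groups, and its C6 carries one hydrogen and a cyanomethyl group. The product is a neutral five-membered ring of one sulfur, one nitrogen and three carbon atoms, with the cyano group outside the ring. The ring holds one stereocentre, C6, drawn with a defined configuration.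

All energies are electronic energies in the gas phase; each reaction energy is taken between the separate, relaxed molecules of the two sides; both levels are run on one set of geometries, from B3LYP-D3(BJ)/def2-SVP. The reaction energy of this step is -53.6 kcal/mol at B3LYP-D3(BJ)/def2-SVP, -60.6 kcal/mol at ωB97M-V/def2-TZVP: a shift of -7.0 kcal/mol. Within the class, over 792 counted steps, the median shift is -7.6 kcal/mol, with eight of ten between -9.4 kcal/mol and -6.3 kcal/mol; among those counted, this step lies inside that span. As to a further step of the class, the reaction energy at ωB97M-V/def2-TZVP is estimated as the one at B3LYP-D3(BJ)/def2-SVP less 7.6 kcal/mol; 1.8 kcal/mol is the margin (how far that span reaches from its median); the margin is on the shift between the two levels alone, not on how accurate either level is. This step by the rule: -53.6 kcal/mol less 7.6 kcal/mol comes to -61.2 kcal/mol; the value computed at ωB97M-V/def2-TZVP is -60.6 kcal/mol; the two values lie 0.6 kcal/mol apart, inside the margin.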